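Start with what sits on the reacting atoms. The diene `Cl[C:7]([CH:1]=[CH2:6])=[CH2:3]` has four carbons in a row, C6, C1, C7 and C3, and its one substituent is a chlorine on the inner carbon C7. Both ends, C6 and C3, are plain methylene groups. The partner `C[N:4](C)/[CH:10]=[CH:5]/C=O` has a carbon-carbon double bond, C5-C10, with a group at each end: a dimethylamino group on C10, through N4, and an aldehyde group on C5. The two groups are drawn trans across that double bond.

The product `C[N:4](C)[C@@H:10]1[CH2:3][C:7](Cl)=[CH:1][CH2:6][C@H:5]1C=O` is a cyclohexene. To reach it, C6-C5 forms and C3-C10 forms. C6-C1 drops to a single bond, as does C7-C3, while C1-C7 rises to a double bond, which still bears the chlorine. C5-C10 drops to a single bond and becomes part of the ring, with the amino group and the aldehyde group on neighbouring ring carbons. The pairing puts the amine-bearing C10 on C3, the methylene end next to the chlorinated carbon.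

At the saddle point six of the labelled atoms, C6, C1, C7, C3, C10 and C5, form a ring, with the diene s-cis and the approach exo. N4 lies outside that ring.

How high is the hill between the two starting materials and this saddle point, and how does the answer depend on the level that is asked? A word on conventions comes before any energy: the level is B3LYP-D3(BJ)/def2-SVP in the gas phase and the energies are given in electronic energy, unless something else is named; a barrier is counted from the separated molecules. All geometries come from that level, and every other level only re-evaluates the energy on them.

For the geometry's own level the computed result is a barrier in electronic energy above the separated molecules at B3LYP-D3(BJ)/def2-SVP in the gas phase that comes to 16.6 kcal/mol. The product side then comes out as a -29.4 kcal/mol reaction energy in electronic energy between the separate, relaxed molecules of the two sides at B3LYP-D3(BJ)/def2-SVP in the gas phase.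

What does the dispersion term contribute to this number? Here, at B3LYP-D3(BJ)/def2-SVP, in electronic energy, the D3(BJ) dispersion term lowers the barrier, counted from the separated molecules, by 13.0 kcal/mol. With that term left out and the basis set kept, the single points give a barrier in electronic energy above the separated molecules at B3LYP/def2-SVP//B3LYP-D3(BJ)/def2-SVP in the gas phase that comes to 29.6 kcal/mol, along with a -19.8 kcal/mol reaction energy in electronic energy between the separate, relaxed molecules of the two sides at B3LYP/def2-SVP//B3LYP-D3(BJ)/def2-SVP in the gas phase.

Next comes the other basis set with the same bare functional. This calculation yields a barrier in electronic energy above the separated molecules at B3LYP/6-31G(d)//B3LYP-D3(BJ)/def2-SVP in the gas phase that comes to 29.3 kcal/mol. Against the starting level, in electronic energy in the gas phase, the change from B3LYP-D3(BJ)/def2-SVP to B3LYP/6-31G(d)//B3LYP-D3(BJ)/def2-SVP raises the barrier, counted from the separated molecules, by 12.6 kcal/mol. Its product side is a -21.6 kcal/mol reaction energy in electronic energy between the separate, relaxed molecules of the two sides at B3LYP/6-31G(d)//B3LYP-D3(BJ)/def2-SVP in the gas phase.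

One level remains. It returns a barrier in electronic energy above the separated molecules at M06-2X/def2-TZVP//B3LYP-D3(BJ)/def2-SVP in the gas phase that comes to 22.3 kcal/mol, and for the overall change a -31.1 kcal/mol reaction energy in electronic energy between the separate, relaxed molecules of the two sides at M06-2X/def2-TZVP//B3LYP-D3(BJ)/def2-SVP in the gas phase. As for the shift, in electronic energy in the gas phase, the change from B3LYP-D3(BJ)/def2-SVP to M06-2X/def2-TZVP//B3LYP-D3(BJ)/def2-SVP raises the barrier, counted from the separated molecules, by 5.6 kcal/mol.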